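The reactant `N#CC[C:4](=[CH2:5])[CH2:9][CH2:2][C:3](CC#N)=[CH2:1]` is a chain of six reacting carbon atoms with a terminal methylene group at either end. C1 and C5 are these methylene ends. C3 and C4 are the inner alkene carbons, and each of them bears one cyanomethyl group, so that every cyano group is separated from the reacting chain by one saturated carbon. C2 and C9 are the two saturated methylene carbons that link the two alkene units. In the product `N#CC[C:4]([CH2:5][CH2:1][C:3](CC#N)=[CH2:2])=[CH2:9]` the same groups sit on the same carbons, and without its labels the product is written `C=C(CC#N)CCC(=C)CC#N`, the same molecule as the reactant. As drawn, C5-C1 forms and C9-C2 breaks. C4-C9 rises to a double bond, and so does C2-C3. C5-C4 drops to a single bond, and so does C3-C1. At the transition state the reacting atoms make a ring of six atoms in a chair shape.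

From the structures alone, the forecaster reasoned that identical ends of the path should put the saddle point in the middle of it. It reasoned that the cyanomethyl groups on the inner carbons would steady the transition state only mildly, and that the cyano groups would count for little since a saturated carbon insulates them. The barrier was therefore expected to lie close to that of the unsubstituted parent diene, slightly below it. The forecaster argued that two equivalent substituents should not skew the path, so that the new bond and the breaking bond would change together. It pictured one continuous passage that would hold no intermediate.

Following the path needs two conventions. For the energies, energies are given in electronic energy at B3LYP-D3(BJ)/def2-SVP in the gas phase, unless something else is named, and a barrier is counted from the minimum at the reactant end of the path. For the bonds, bond orders are Wiberg bond orders in the IAO basis. The place to look is the pair of contacts that close the ring on its two sides, C5-C1 and C9-C2. In the calculation, at 50% of the stretch of the path in which the bonds change the electronic energy at B3LYP-D3(BJ)/def2-SVP in the gas phase is 30.6 kcal/mol above the minimum at the reactant end of the path, with C5-C1 at 2.05 Å (bond order 0.51), C9-C2 at 2.05 Å (0.51). Where does the saddle point lie? On the computed profile, the transition state comes at 50% of the stretch of the path in which the bonds change. On the location of the saddle point, the blind forecast that the transition state would be central holds: judged by how far the bond changes have come, the transition state is central.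

How high is the climb? The path itself has a barrier of 30.6 kcal/mol in electronic energy above the minimum at the reactant end of the path at B3LYP-D3(BJ)/def2-SVP in the gas phase. A single-point energy on the same geometries yields a barrier of 35.6 kcal/mol in electronic energy above the minimum at the reactant end of the path at ωB97M-V/def2-TZVP//B3LYP-D3(BJ)/def2-SVP in the gas phase. As to the height, the blind forecast of 32.0 kcal/mol for the barrier in electronic energy above the minimum at the reactant end of the path at B3LYP-D3(BJ)/def2-SVP in the gas phase was 1.4 kcal/mol too high, which counts as a hit.

Next comes the question of sequence. Along the computed path, C5-C1 is half changed at 49% of the stretch of the path in which the bonds change, and C9-C2 is half changed at 51% of that stretch. The blind forecast that the two bonds would change together along the path is left without a verdict here.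

What remains is the product end, where the thing to look at is the separation of C9 and C2 and the energy still stored in the molecule. There, at 99% of the stretch of the path in which the bonds change the electronic energy at B3LYP-D3(BJ)/def2-SVP in the gas phase is 9.6 kcal/mol above the minimum at the reactant end of the path, with C5-C1 at 1.59 Å (bond order 0.94), C9-C2 at 2.58 Å (0.06). Regarding the form of the whole passage, the blind forecast that the path would run in one stage holds: along the path the bonds change in one stage.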